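Bonds to keep track of in `C[S@:7](=[O:3])[CH2:6][CH2:4]c1ccc(OC(F)(F)F)cc1>>C[S:7][OH:3].FC(F)(F)Oc1ccc([CH:4]=[CH2:6])cc1`: H4-O3 forms, H4-C4 breaks, C6-S7 breaks, S7-O3 drops to a single bond, and C4-C6 rises to a double bond. As drawn, from left to right, this step is a sulfoxide syn elimination.

Note to self on the starting material, `C[S@:7](=[O:3])[CH2:6][CH2:4]c1ccc(OC(F)(F)F)cc1`. It is a single molecule, a sulfoxide. As drawn, S7 carries three groups: a methyl group, the oxygen O3 and the methylene carbon C6. S7 is also a stereocentre, drawn with a defined configuration. C6 is joined to S7 on one side and to C4 on the other, so the chain runs from S7 through C6 and C4 to the aryl ring. C4 is the benzylic carbon. It has two hydrogens, and the one named H4 is the one that moves. The aryl ring is a benzene ring with two substituents para to each other: C4 at one end and a trifluoromethoxy group at the other. So the reacting atoms bear the following: a methyl group on S7, the para-substituted aryl ring on C4, and only hydrogens on C6 apart from its bonds to C4 and S7.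

Now the two products. The first is methanesulfenic acid, `C[S:7][OH:3]`. S7 still holds its methyl group and O3, and O3 now carries the former H4. The second is a styrene, `FC(F)(F)Oc1ccc([CH:4]=[CH2:6])cc1`. C4 and C6 are joined by the double bond, C4 carries the aryl ring and one hydrogen, and C6 is a methylene end.

Bookkeeping for the step: H4 goes from C4 to O3, O3 stays on S7, and S7 parts from C6. C4 and C6 are neighbours, and each gives up one substituent, so the link between them rises to a double bond. The carbon chain stays intact, and one molecule gives two. The methyl group on S7, the aryl ring and the trifluoromethoxy group come through with their own bonds as drawn.

At B3LYP-D3(BJ)/def2-SVP in the gas phase: electronic energies, counted from the minimum at the reactant end of the path; a bond's progress is the share made of its change in Wiberg bond order between the path's two ends. The step has a barrier of 23.7 kcal/mol and a reaction energy of +0.3 kcal/mol. The saddle point in numbers: H4-O3 1.26 Å (bond order 0.43), H4-C4 1.36 Å (bond order 0.44) and C6-S7 2.31 Å (bond order 0.49). The 34 steps of its class, computed alike, have a median of 50% for how far the three forming and breaking bonds have come at the saddle point, and eight of ten lie between 49% and 52%; here it is 49% on the mean: this step lies at the lower edge of that span, within a point of its end. Halved at the median of their reaction energies, +1.1 kcal/mol, these steps show a median of 50% at the saddle points of the half with the lower reaction energies and of 51% in the other half: within a point of each other: in this class the two halves do not part; this step is of the half with the lower reaction energies. Three classes, computed alike and ordered by their median reaction energies, each with that median and, behind it, the median of how far the bonds have come at its saddle points: a 1,3-dipolar cycloaddition of a nitrile oxide to an alkene, 1,474 steps: -34.6 kcal/mol, 26%; a cycloreversion of a primary ozonide to a carbonyl oxide and a carbonyl compound, 32 steps: -10.1 kcal/mol, 54%; this step's class, 34 steps: +1.1 kcal/mol, 50%. Within 2 points of the median of this step's class: there lie eight of ten or more of its steps, and so much a next step of the class has to allow for. Oxidised sulfur needs a larger basis than def2-SVP. On the same geometries the more reliable ωB97M-V/def2-TZVP gives this step a barrier of 34.1 kcal/mol and a reaction energy of +9.7 kcal/mol. At ωB97M-V/def2-TZVP the median reaction energy for this step's class would be about +10 kcal/mol in place of +1.1 kcal/mol. At ωB97M-V/def2-TZVP the median reaction energy for the 1,3-dipolar cycloaddition of a nitrile oxide to an alkene would be about -45 kcal/mol in place of -34.6 kcal/mol.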